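Student: When these two molecules meet, do the two new bonds close one after the other, or at the same moment?

Tutor: Let us put that sharply: at the transition state, has one new bond come further than the other? We begin with the drawing, and here is the reaction: `CC[CH:3]=[N+:5]=[N-:7].CC[C:1](C)=[S:4]>>CC[C@H:3]1[N:5]=[N:7][C@:1](C)(CC)[S:4]1`. The step drawn here, read from left to right, is a 1,3-dipolar cycloaddition of a diazo compound to a thiocarbonyl group. Partner A is `CC[CH:3]=[N+:5]=[N-:7]`, which bears C3, N5 and N7, and partner B is `CC[C:1](C)=[S:4]`, which bears C1 and S4.

Now read the atoms one by one. C3 carries an ethyl group and one hydrogen, and it is double-bonded to N5, which is double-bonded in turn to N7. N5 bears a formal positive charge and N7 a formal negative one. C1 carries a methyl group and an ethyl group, and it is double-bonded to S4. Two bonds form: C3-S4 and N7-C1. They close a ring of five atoms, made up of C3, S4, C1, N7 and N5. C3-N5 drops to a single bond, and S4-C1 drops to a single bond. The product is drawn with no formal charges.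

That leaves several open questions. How long are the new bonds at the transition state? How far has each one come? Which partner gives up electrons? How high is the climb, and where does the step end?

Start with the distances. The optimised structure has lengths of 2.52 Å for C3-S4 and 2.25 Å for N7-C1 at the transition state. For comparison, the ring in the product has C3-S4 at 1.84 Å at the product end of the path and N7-C1 at 1.48 Å.

Distances alone leave your question open, and bond orders come next. Here, charges are IAO charges and bond orders are Wiberg bond orders in the IAO basis, at B3LYP-D3(BJ)/def2-SVP. The bond order of C3-S4 at the transition state, 0.29, and that of N7-C1, 0.29, are about the same. Measured against the product, C3-S4 has covered 29% of the way to its product bond order at the transition state, and N7-C1 has covered 28% of the way to its product bond order. This brings us to your question. In the calculation, C3-S4 and N7-C1 are about equally far along at the transition state, with a synchronicity of 0.98 at the transition state. Followed along the whole path, along the path C3-S4 and N7-C1 change together, and the path runs in one stage.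

And where on the path does this point lie? The transition state is early, and the two forming bonds have made 28% of their change in bond order on average at the transition state.

Next, the direction of electron flow. Partner A has given up 0.17 e of charge at the transition state, and partner B has taken up 0.17 e of charge at the transition state.

Only now do we turn to energies. Here, unless something else is named, an energy here is an enthalpy at ωB97M-V/def2-TZVP on geometries from B3LYP-D3(BJ)/def2-SVP in the gas phase, and a barrier is counted from the complex of the two partners. The climb to the transition state comes out as a barrier in enthalpy above the complex of the two partners at ωB97M-V/def2-TZVP//B3LYP-D3(BJ)/def2-SVP in the gas phase that comes to 6.8 kcal/mol. The step ends in the ring, with a reaction energy of -32.7 kcal/mol in enthalpy between the minima at the two ends of the path at ωB97M-V/def2-TZVP//B3LYP-D3(BJ)/def2-SVP in the gas phase.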